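`[H]/[N:7]=[CH:8]/[N:6]=[CH:1]\O.C=[CH:5]O`

Let us draw the ring on the board before anything else. Going round it we have C1, N6, C8, N7, H5 and C5, and at the transition state these reacting atoms form a ring of six. Four of them come from the one partner, `[H]/[N:7]=[CH:8]/[N:6]=[CH:1]\O`. The chain there runs from the imine nitrogen N7, which carries a hydrogen, over C8 and N6 to C1, and C1 bears a hydroxyl group. The other partner is `C=[CH:5]O`, in which C5 carries a hydroxyl group, the hydrogen H5 and a double bond to a methylene end. The product we are heading for is `C=[C:5](O)[CH:1](O)/[N:6]=[CH:8]\[NH2:7]`.

What has to happen we read from the drawings. C1-C5 forms, and it joins the two molecules. N7-H5 forms, and C5-H5 breaks, so H5 crosses from carbon to nitrogen. Inside the chain the double bonds shift. N7-C8 drops to a single bond, C8-N6 rises to a double bond, and C1-N6 drops to a single bond. The methylene double bond at C5 is drawn the same on both sides of the arrow, and we leave it alone.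

Now we write the open questions in the corner of the board. Where on the path does the transition state lie? How high is it? Do the hydrogen transfer and the carbon-carbon bond go in one stage or in several? And at the top, which of the three bonds has come how far?

Two conventions, and then we walk. For the energies, unless something else is named, an energy here is an electronic energy at B3LYP-D3(BJ)/def2-SVP in the gas phase, and a barrier is counted from the complex of the two partners. For the bonds, by bond order is meant the Wiberg bond order in the IAO basis, by charge the IAO charge.

We start near the reactant end and look at where H5 stands between C5 and N7, and at the gap from C1 to C5: at 25% of the stretch of the path in which the bonds change the electronic energy at B3LYP-D3(BJ)/def2-SVP in the gas phase is 19.4 kcal/mol above the complex of the two partners, with C1-C5 at 2.49 Å (bond order 0.05), N7-H5 at 1.68 Å (0.12), C5-H5 at 1.11 Å (0.79).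

Next we ask for the top of the path. In the calculation, the transition state lies at 48% of the stretch of the path in which the bonds change, and judged by how far the bond changes have come, the transition state is central. Its height comes out as a 37.7 kcal/mol barrier in electronic energy above the complex of the two partners at B3LYP-D3(BJ)/def2-SVP in the gas phase. On the same geometries the second method gives a 42.5 kcal/mol barrier in electronic energy above the complex of the two partners at ωB97M-V/def2-TZVP//B3LYP-D3(BJ)/def2-SVP in the gas phase.

How do the bonds share this path? Along the path the bonds change in one stage. For the hydrogen at the saddle point, at the transition state, N7-H5 and C5-H5 are about equally far along. For the link between the two molecules, at the transition state, N7-H5 is further along than C1-C5. The midpoints of the single bonds can go on the board as well: N7-H5 is half changed at 45% of the stretch of the path in which the bonds change, C5-H5 is half changed at 45% of that stretch, and C1-C5 is half changed at 62% of that stretch.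

What remains is the product end. There we look at the same three distances once again, with H5 now on the nitrogen side of the ring: at 99% of the stretch of the path in which the bonds change the electronic energy at B3LYP-D3(BJ)/def2-SVP in the gas phase is 10.4 kcal/mol above the complex of the two partners, with C1-C5 at 1.79 Å (bond order 0.82), N7-H5 at 1.02 Å (0.87), C5-H5 at 2.07 Å (0.03).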